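The forecaster could see the drawn structures, the bonds that change, the level and the medium, and it could see no number of the calculation. Partner A is `[CH2:3]=[O:2]`, which bears O2 and C3, and partner B is `[CH3:1][NH:7]ON`, which bears C1 and N7. In partner A, C3 is doubly bonded to O2. In partner B, the methyl carbon C1 is bonded to N7, and N7 also carries an oxygen that leads on to an amino nitrogen. In the step, two bonds form, C3-N7 and C1-O2, one breaks, C1-N7, and C3-O2 drops to a single bond. The methyl group passes from N7 to O2, and the product chain runs N7, C3, O2, C1. The reacting atoms form a ring of four atoms at the transition state: C1, N7, C3 and O2.

From these structures the forecaster pictured the methyl carbon caught in transit between nitrogen and oxygen, with both partial bonds stretched. It reasoned that the bond to nitrogen should stay a little shorter than the bond to oxygen, because oxygen would be the poorer acceptor until charge built up on it. The forecaster thought the methyl would stand balanced between its old and new partners. It argued that the strong new carbon-oxygen bond would give too little energy to make the transition state early, and it concluded that the transition state would be central. The forecaster judged such a shift costly because the methyl would have no lone pair or pi system to share charge in transit. The forecaster reasoned that the oxygen next to N7 would lower the donor strength of that nitrogen, and that the carbonyl oxygen would be only a weak nucleophile. It concluded that the barrier should belong to a constrained four-centre methyl shift.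

Now the calculation. Take the oxygen side of the methyl carbon. Here the calculation gives a C1-O2 distance of 1.41 Å at the product end of the path and a C1-O2 distance of 2.11 Å at the transition state. The forecast of 2.10 Å for C1-O2 was 0.01 Å too short, which counts as a hit. On the nitrogen side, the starting bond comes as a C1-N7 distance of 1.45 Å at the reactant end of the path, and the stretched one as a C1-N7 distance of 2.06 Å at the transition state. The forecast of 2.05 Å for C1-N7 was 0.01 Å too short, which counts as a hit. The bond that joins the two partners comes as a C3-N7 distance of 1.50 Å, set beside a C3-N7 distance of 1.46 Å at the product end of the path.

How far has each bond come? Charges are IAO charges and bond orders are Wiberg bond orders in the IAO basis, at B3LYP-D3(BJ)/def2-SVP. The saddle point carries a C3-N7 bond order of 0.89 at the transition state, a C1-O2 bond order of 0.42 and a C1-N7 bond order of 0.45. The old carbonyl bond shows a C3-O2 bond order of 1.17. In terms of progress, C3-N7 stands at 90% of its change in bond order, while C1-O2 stands at 43% of its change in bond order, and C1-N7 stands at 56% of its change in bond order. On average the three forming and breaking bonds stand at 63% of their change in bond order. The blind forecast that the transition state would be central does not hold: the transition state is late. The path has a single stage. As to sequence, along the path C1-O2 lags behind C3-N7, and along the path C3-N7 changes before C1-N7.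

Charge passes between the partners as well. Partner B has given up 0.31 e of charge at the transition state, and partner A has taken up 0.31 e of charge at the transition state. The orbitals are the other thing a chemist looks at. The gap from the HOMO of partner A to the LUMO of partner B at B3LYP-D3(BJ)/def2-SVP, 8.9 eV, is larger than the gap from the HOMO of partner B to the LUMO of partner A at B3LYP-D3(BJ)/def2-SVP, 4.9 eV.

That leaves the price of the step. What follows is electronic energy at ωB97M-V/def2-TZVP on geometries from B3LYP-D3(BJ)/def2-SVP in the gas phase wherever nothing else is named, with each barrier counted from the separated molecules. The partners must first be bent into shape, and here the electronic distortion energy of partner A at B3LYP-D3(BJ)/def2-SVP in the gas phase, 26.5 kcal/mol, is smaller than that of partner B, 74.1 kcal/mol. Against that cost stands an electronic interaction energy of -43.5 kcal/mol between the two distorted partners at the transition state at B3LYP-D3(BJ)/def2-SVP in the gas phase. The 26.5 kcal/mol of electronic energy to distort partner A, the 74.1 kcal/mol of electronic energy to distort partner B and the electronic interaction energy of -43.5 kcal/mol between them add up to the barrier of 57.1 kcal/mol in electronic energy above the separated molecules at B3LYP-D3(BJ)/def2-SVP in the gas phase. For the final figure, the calculation arrives at a barrier in electronic energy above the separated molecules at ωB97M-V/def2-TZVP//B3LYP-D3(BJ)/def2-SVP in the gas phase that comes to 60.8 kcal/mol. The blind forecast of 44.0 kcal/mol for the barrier in electronic energy above the separated molecules at ωB97M-V/def2-TZVP//B3LYP-D3(BJ)/def2-SVP in the gas phase was 16.8 kcal/mol too low.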